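Two bonds have to break in `CCC[n:8]1[n:1][n:9][c:5](C(F)(F)F)[n:6]1>>CCC[N-:8][N+:6]#[C:5]C(F)(F)F.[N:1]#[N:9]`: C5-N9 and N8-N1. As drawn, from left to right, this step is a loss of dinitrogen from a 2-substituted tetrazole to a nitrile imine. No bond has to be made between atoms that start apart. The reactant is a five-membered ring of four nitrogens and one carbon. Its ring bonds are N8-N1, N1-N9, N9-C5, C5-N6 and N6-N8. A straight propyl group is attached to N8 and a trifluoromethyl group to C5, while N1, N9 and N6 carry no substituent. The ring atoms divide between two molecules on the product side. N1 and N9 end up in dinitrogen, `N#N`, where a triple bond is drawn between them. N8, N6 and C5 end up in the nitrile imine `CCC[N-:8][N+:6]#[C:5]C(F)(F)F`, an open chain that runs from N8 through N6 to C5, with a triple bond drawn between N6 and C5. The propyl group and the trifluoromethyl group stand at the two ends of that chain. N8 carries a formal negative charge and N6 a formal positive charge, and the reactant is drawn with neither. The geometries come from B3LYP-D3(BJ)/def2-SVP and stay the same at both levels; each reaction energy is taken between the separate, relaxed molecules of the two sides; the comparison is of electronic energies in the gas phase. The reaction energy of this step is 22.8 kcal/mol at B3LYP/def2-SVP, 26.0 kcal/mol at B3LYP-D3(BJ)/def2-SVP; the shift is +3.2 kcal/mol. For this class (274 counted steps), the median shift is +3.6 kcal/mol and eight of ten fall between +2.9 kcal/mol and +4.3 kcal/mol; this step is among those counted and lies inside that span. As to a further step of the class, add 3.6 kcal/mol to its reaction energy at B3LYP/def2-SVP to estimate the one at B3LYP-D3(BJ)/def2-SVP, with a margin of 0.7 kcal/mol (how far the span above reaches from its median); the margin tells how well the one level can stand in for the other in this class, not how accurate either is. On this step: 22.8 kcal/mol plus 3.6 kcal/mol gives 26.4 kcal/mol; the value computed at B3LYP-D3(BJ)/def2-SVP is 26.0 kcal/mol, a gap of 0.4 kcal/mol, inside the margin.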